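Look at the two reactants as drawn, `COC[C@@H]1C[C@:6]2(C)[N:7]=[N:1][C@H:2]1[N:9]=[N:5]2` and `C[C@@:6]12CC[C@@H:2]([N:1]=[N:7]1)[N:9]=[N:5]2`, and find the bridgeheads C2 and C6. In both molecules a methyl group sits on C6 and a hydrogen on C2. Each bridgehead carries two nitrogens: C6 holds N5 and N7, C2 holds N1 and N9. Where is the one change? It lies on the two-carbon bridge, on the carbon joined to C2. That carbon carries a methoxymethyl group in one member and a hydrogen in the other. It is no reacting atom, but it stands right next to one.

What happens to these cages? You can read it from `COC[C@@H]1C[C@:6]2(C)[N:7]=[N:1][C@H:2]1[N:9]=[N:5]2>>COC[C@@H]1C[C:6](C)=[N:7][N:1]=[CH:2]1.[N:9]#[N:5]`. C6-N5 breaks and N9-C2 breaks, and N5 and N9 leave as dinitrogen. C6-N7 rises to a double bond, C2-N1 rises to a double bond, N5-N9 rises to a triple bond, and N1-N7 drops to a single bond.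

What should the group do to the barrier? The forecaster reasoned that one saturated carbon would insulate the group from the breaking bonds. It reasoned that the group would have no conjugative channel to the developing double bonds. The forecaster expected a small relief in the cage as the ring opened, and it expected the adjustment of the substituted carbon at the transition state to nearly cancel that relief. The forecaster concluded that the two barriers would be the same, apart from a slight gap.

For the energies, barriers are counted from the reactant at its lowest located minimum; unless something else is named they are given in electronic energy, in the gas phase, at ωB97M-V/def2-TZVP//B3LYP-D3(BJ)/def2-SVP. The blind forecast that the two barriers would come out about the same does not hold: the barrier in electronic energy above the reactant at its lowest located minimum at ωB97M-V/def2-TZVP//B3LYP-D3(BJ)/def2-SVP in the gas phase for the hydrogen member, 12.9 kcal/mol, is lower than that for the methoxymethyl member, 14.0 kcal/mol. In the calculation, the barrier in electronic energy above the reactant at its lowest located minimum at ωB97M-V/def2-TZVP//B3LYP-D3(BJ)/def2-SVP in the gas phase of the methoxymethyl member lies 1.1 kcal/mol above that of the hydrogen member. On the size of the gap, the blind forecast of 0.6 kcal/mol for the gap between the two barriers in electronic energy above the reactant at its lowest located minimum at ωB97M-V/def2-TZVP//B3LYP-D3(BJ)/def2-SVP in the gas phase came out 0.5 kcal/mol too small.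

Now go to the transition states. Here the bond orders are of Wiberg's kind, in the IAO basis, at B3LYP-D3(BJ)/def2-SVP. The group stands beside C2. The bond to ask about is N9-C2, then C6-N5 at the other bridgehead. Take the substituted member: C6-N5 and N9-C2 are about equally far along at the transition state of the methoxymethyl member. And the parent? At the transition state of the hydrogen member, C6-N5 and N9-C2 are about equally far along. Set side by side, the two members are about the same in the mean share of their change in bond order that the two breaking bonds have made, the share of its change in bond order that C6-N5 has made, the share of its change in bond order that N9-C2 has made and the synchronicity, all at the transition state. On the place of the saddle point along the path, the transition state is central in both members.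

Where does the step end? The reaction energy in electronic energy between the separate, relaxed molecules of the two sides at ωB97M-V/def2-TZVP//B3LYP-D3(BJ)/def2-SVP in the gas phase for the hydrogen member, -35.4 kcal/mol, and that for the methoxymethyl member, -35.4 kcal/mol, are about the same.

Finally, how far does the effect hang on the method? At the geometry stage you get a 10.8 kcal/mol barrier in electronic energy above the reactant at its lowest located minimum at B3LYP-D3(BJ)/def2-SVP in the gas phase for the methoxymethyl member. Next to it stands a 9.8 kcal/mol barrier in electronic energy above the reactant at its lowest located minimum at B3LYP-D3(BJ)/def2-SVP in the gas phase for the hydrogen member.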